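`C[C:7]1=[C:6](C(F)F)[O:4][C:9](=[O:8])[C:3]1=O`

What has to be broken and made between O4, C9 and C3 in `C[C:7]1=[C:6](C(F)F)[O:4][C:9](=[O:8])[C:3]1=O>>C[C:7]([C:6](C(F)F)=[O:4])=[C:3]=O.[C-:9]#[O+:8]`?

The step drawn here, read from left to right, is a loss of carbon monoxide from a furan-2,3-dione to an alpha-oxoketene.

Which bonds are at stake? Two bonds break, O4-C9 and C9-C3, and both of them belong to C9. No pair of atoms that stands apart in the reactant is joined in the products. Four other bonds change their order: O4-C6, C9-O8, C3-C7 and C7-C6.

What does the reactant look like around these bonds? The reactant `C[C:7]1=[C:6](C(F)F)[O:4][C:9](=[O:8])[C:3]1=O` holds a ring of five atoms, four carbons and one oxygen. O4 is the ring oxygen, bonded to C6 and C9. C6 carries the difluoromethyl group and a double bond to C7. C7 carries the methyl group and a single bond to C3. C3 is a ketone carbon with its own oxygen outside the ring, and it is bonded to C9. C9 bears O8 as a carbonyl oxygen and is bonded to O4.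

Which groups stay out of the bond changes? The methyl group on C7, the difluoromethyl group on C6 and the oxygen on C3 hold none of the bonds that change.

What leaves? C9 departs with O8 and has no other partner. C9-O8 becomes the triple bond of `[C-:9]#[O+:8]`, drawn with a formal negative charge on C9 and a formal positive charge on O8.

What remains? The other product, `C[C:7]([C:6](C(F)F)=[O:4])=[C:3]=O`, is an open chain. O4-C6 rises to a double bond, which makes O4 a ketone oxygen on C6. C7-C6 drops to a single bond. C3-C7 rises to a double bond, and C3 now stands double-bonded to both C7 and its own oxygen, the ketene unit.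

Electronic energies in the gas phase, barriers from the reactant at its lowest located minimum; both levels on geometries from B3LYP-D3(BJ)/def2-SVP.

Between M06-2X/def2-TZVP and ωB97M-V/def2-TZVP this step's barrier moves by -0.4 kcal/mol: from 29.2 kcal/mol to 28.8 kcal/mol. That move has a median of -1.0 kcal/mol in its class (219 steps computed alike) and runs from -1.5 kcal/mol to -0.4 kcal/mol in eight of ten: this step lies at the upper edge of that span. Add the class's median to a barrier at M06-2X/def2-TZVP: in eight of ten or more of these steps the sum lay within 0.6 kcal/mol of the barrier at ωB97M-V/def2-TZVP; on a next step of the class allow for as much. For this step too the sum came within the allowance: 28.2 kcal/mol, 0.6 kcal/mol from its barrier at ωB97M-V/def2-TZVP.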